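Look at what sits on the ring atoms in today's reaction: `C[C@@:5]1(Oc2ccccc2)[CH2:2][CH:9]=[N:1]1>>C/[C:5](Oc1ccccc1)=[N:1]\[CH:9]=[CH2:2]`. Take the left-hand side atom by atom. C5 carries a methyl group and a phenoxy group, and its other two neighbours are the ring atoms C2 and N1. Both substituents of the ring stand on that one carbon. C2 is a methylene carbon, with two hydrogens and no substituent. C9 carries one hydrogen, is joined to C2 by a single bond and is joined to N1 by a double bond. N1 carries no hydrogen and no substituent. The ring as drawn has four atoms, one of them nitrogen.

Now take the right-hand side, and you will see that the ring is gone. You have an open chain: the methylene end C2 is doubly bonded to C9, C9 is singly bonded to N1, and N1 is doubly bonded to C5. The methyl and phenoxy groups stay on C5 on both sides of the arrow. On the left C5 is drawn as a stereocentre; on the right it is a doubly bonded carbon.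

As drawn, C2-C5 breaks. C2-C9 rises to a double bond. N1-C5 rises to a double bond. C9-N1 drops to a single bond.

The step drawn here, read from left to right, is a four-electron ring opening of a 1-azetine.

We will now walk along the path, and you need two conventions for that walk. Unless the sentence names something else, read every energy as electronic energy at B3LYP-D3(BJ)/def2-SVP in the gas phase and every barrier as measured from the minimum at the reactant end of the path. By bond order is meant the Wiberg bond order in the IAO basis.

Keep your eye on C2-C5, the bond drawn as breaking: at 5% of the stretch of the path in which the bonds change, the electronic energy at B3LYP-D3(BJ)/def2-SVP in the gas phase is 8.5 kcal/mol above the minimum at the reactant end of the path, with C2-C5 at 1.73 Å (bond order 0.88).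

Where does the transition state lie? The transition state comes at 51% of the stretch of the path in which the bonds change. Judged by how far the bond change has come at the transition state, 51% (under 40% early, over 60% late), the transition state is central; the per cent of the stretch says where it lies on the way, which is another measure.

And where does C2-C5 reach half of its change? C2-C5 reaches half of its change at 50% of the stretch of the path in which the bonds change. Along the path the bonds change in one stage.

How high is the transition state? The climb to it comes out as a 25.2 kcal/mol barrier in electronic energy above the minimum at the reactant end of the path at B3LYP-D3(BJ)/def2-SVP in the gas phase. Beside that stands a 29.0 kcal/mol barrier in electronic energy above the minimum at the reactant end of the path at ωB97M-V/def2-TZVP//B3LYP-D3(BJ)/def2-SVP in the gas phase.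

Now return to C2-C5: at 100% of the stretch of the path in which the bonds change, the electronic energy at B3LYP-D3(BJ)/def2-SVP in the gas phase is 9.8 kcal/mol above the minimum at the reactant end of the path, with C2-C5 at 2.49 Å (bond order 0.09). The point at 100% of that stretch is not the path's end: its energy stands 24.6 kcal/mol above the minimum at the product end of the path. The calculation gives a -14.8 kcal/mol reaction energy in electronic energy between the minima at the two ends of the path at B3LYP-D3(BJ)/def2-SVP in the gas phase.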